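What does swapping the 4-fluorophenyl group on the azide for a trimethylsilyl group do to its cycloaddition with the furyl alkyne?

Let us take it slowly and begin with what is drawn. The reaction with the aryl azide is `Fc1ccc([N:7]=[N+:2]=[N-:4])cc1.C[C:3]#[C:9]c1ccco1>>C[c:3]1[n:4][n:2][n:7](-c2ccc(F)cc2)[c:9]1-c1ccco1`. In the azide `[N-:4]=[N+:2]=[N:7]c1ccc(F)cc1` the 4-fluorophenyl group sits on N7, and in the azide `C[Si](C)(C)[N:7]=[N+:2]=[N-:4]` a trimethylsilyl group sits on that same atom. The alkyne `C[C:3]#[C:9]c1ccco1` is the partner in both reactions: C3 carries the methyl group and C9 carries the furan ring. Two bonds form, N7-C9 and N4-C3. The group that was changed therefore stands directly on an atom of a new bond.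

Now consider what the forecaster made of these structures. The forecaster reasoned that the methyl group and the furan ring would push electron density into the triple bond, so that the azide should act as the electron acceptor. It reasoned that the aryl ring would conjugate with the azide and make it a better acceptor. The forecaster argued that the trimethylsilyl group would push density toward N7 and make the azide a poorer partner. The forecaster thought that the three methyl groups on silicon would stand right beside the N7-C9 bond and hinder its formation next to the furan ring. The forecaster concluded that the 4-fluorophenyl member would have the lower barrier and guessed a size for the gap.

Unless something else is named, barriers are counted from the separated molecules and given in electronic energy, in the gas phase, at ωB97M-V/def2-TZVP//B3LYP-D3(BJ)/def2-SVP. The blind forecast that the 4-fluorophenyl member would have the lower barrier holds: the barrier in electronic energy above the separated molecules at ωB97M-V/def2-TZVP//B3LYP-D3(BJ)/def2-SVP in the gas phase for the trimethylsilyl member, 21.5 kcal/mol, is higher than that for the 4-fluorophenyl member, 19.8 kcal/mol. On the size of the gap, the blind forecast of 3.0 kcal/mol for the gap by which the 4-fluorophenyl member would lie below the other, both barriers taken in electronic energy above the separated molecules at ωB97M-V/def2-TZVP//B3LYP-D3(BJ)/def2-SVP in the gas phase, came out 1.3 kcal/mol too large, which counts as a hit. In the calculation, the barrier in electronic energy above the separated molecules at ωB97M-V/def2-TZVP//B3LYP-D3(BJ)/def2-SVP in the gas phase of the 4-fluorophenyl member lies 1.7 kcal/mol below that of the trimethylsilyl member.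

Look now at the two transition states. By bond order is meant the Wiberg bond order in the IAO basis, by charge the IAO charge, at B3LYP-D3(BJ)/def2-SVP. The varied group stands on N7. The bonds to ask about are N7-C9, then N4-C3. Across the pair, the two members are about the same in the share of its change in bond order that N7-C9 has made, the share of its change in bond order that N4-C3 has made and the charge on C3, all at the transition state. Within the silyl compound, at the transition state of the trimethylsilyl member, N4-C3 and N7-C9 are about equally far along. As for the position on the path, the transition state is early in both members.

Both paths end in a five-membered ring of N7, N2, N4, C3 and C9, drawn for the aryl case as `Cc1nnn(-c2ccc(F)cc2)c1-c1ccco1`. For the whole step, the reaction energy in electronic energy between the separate, relaxed molecules of the two sides at ωB97M-V/def2-TZVP//B3LYP-D3(BJ)/def2-SVP in the gas phase for the trimethylsilyl member, -66.2 kcal/mol, is higher than that for the 4-fluorophenyl member, -70.2 kcal/mol.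

Back at the transition states, turn to the nitrogens. On N7, the atom that carries the group, the charge on N7 at the transition state of the trimethylsilyl member, -0.43 e, is more negative than that at the transition state of the 4-fluorophenyl member, -0.19 e. On the terminal nitrogen, the charge on N4 at the transition state of the trimethylsilyl member, -0.20 e, is more negative than that at the transition state of the 4-fluorophenyl member, -0.16 e.

Which charge goes with the barrier in this pair?

In this pair the lower barrier in electronic energy above the separated molecules at ωB97M-V/def2-TZVP//B3LYP-D3(BJ)/def2-SVP in the gas phase goes with the less negative charge on N4 at the transition state.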